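Start with what sits at the reacting atoms. In `C[C:1](=[O:9])[CH:6]=[C:7]=[O:5]`, C1 is a ketone carbon: it carries a methyl group and the oxygen O9, and its other neighbour is C6, a carbon with one hydrogen. C6 is double-bonded to C7, the ketene carbon, and C7 ends in O5. In `O=[N+]([O-])c1cccc([CH:2]=[O:8])c1`, C2 is an aldehyde carbon: it has one hydrogen, the oxygen O8, and a benzene ring with a nitro group meta to C2. The product side is a single molecule, `C[C:1]1=[CH:6][C:7](=[O:5])[O:8][C@H:2](c2cccc([N+](=O)[O-])c2)[O:9]1`.

The step drawn here, read from left to right, is a [4+2] cycloaddition of an alpha-oxoketene with a carbonyl compound to a 1,3-dioxin-4-one.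

Two bonds form: O9-C2 joins the ketone oxygen to the aldehyde carbon, and C7-O8 joins the ketene carbon to the aldehyde oxygen. Nothing comes apart outright; the remaining changes in the drawing are changes of bond multiplicity. O9-C1 drops to a single bond, C2-O8 drops to a single bond, C6-C7 drops to a single bond, and C1-C6 rises to a double bond. The product ring runs C1, C6, C7, O8, C2, O9: six atoms, four carbons and two oxygens. In the product, C2 carries O8, O9, its hydrogen and the nitrophenyl ring, and the drawing gives it one definite configuration. C1 carries the methyl group and O9 and is double-bonded to C6. C7 is a carbonyl carbon with O5 outside the ring.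

Each reaction energy is taken between the separate, relaxed molecules of the two sides; the energies are electronic, in the gas phase; the geometries come from B3LYP-D3(BJ)/def2-SVP and stay the same at both levels. From B3LYP-D3(BJ)/def2-SVP to B3LYP-D3(BJ)/def2-TZVP this step's reaction energy goes from -29.6 kcal/mol to -22.5 kcal/mol; the shift is +7.1 kcal/mol. In this class, with 473 steps counted, the same change of level shifts the reaction energy by +7.6 kcal/mol in the median, by +6.4 kcal/mol to +9.2 kcal/mol in eight of ten; this step is among those counted and lies inside that span. Given a further step of the class, add 7.6 kcal/mol to its reaction energy at B3LYP-D3(BJ)/def2-SVP to estimate the one at B3LYP-D3(BJ)/def2-TZVP, with a margin of 1.6 kcal/mol, that span's farthest reach from its median; the margin is on the shift between the two levels alone, not on how accurate either level is. Applied to this step, the rule turns -29.6 kcal/mol into -22.0 kcal/mol (plus 7.6 kcal/mol), against -22.5 kcal/mol at B3LYP-D3(BJ)/def2-TZVP, a gap of 0.5 kcal/mol, inside the margin. On the same geometries the more reliable ωB97M-V/def2-TZVP gives this step a reaction energy of -28.9 kcal/mol.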